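`C[C:3](=[CH2:1])[C:5](C=O)=[N+:7]=[N-:9]`

Two groups stand next to the reacting atoms in the open-chain reactant, a formyl group on C5 and a methyl group on C3, while C1 is a methylene end and N9 is the terminal nitrogen of the diazo unit, as the reaction shows: `C[C:3](=[CH2:1])[C:5](C=O)=[N+:7]=[N-:9]>>C[C:3]1=[C:5](C=O)[N:7]=[N:9][CH2:1]1`. The step drawn here, read from left to right, is a 1,5-electrocyclisation of a vinyldiazo compound to a 3H-pyrazole.

On the left, the reacting chain runs from C1 through C3, C5 and N7 to N9. C1 is joined to C3 by a double bond, and the formal charges are positive on N7 and negative on N9. On the right stands a cyclic molecule, and its ring is five-membered. The one new bond is C1-N9, which joins the two ends of the chain. C1-C3 drops to a single bond, and C3-C5 rises to a double bond. The link from C5 to N7, drawn double on the left, is drawn single on the right. No bond breaks as drawn. The formal charges on N7 and N9 are gone, and the formyl group now sits on the ring carbon C5, with the methyl group on the ring carbon C3.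

The level is B3LYP-D3(BJ)/def2-SVP in the gas phase, for geometries and harmonic frequencies too; the two reaction energies told here are taken between the reactant and the product, each at its lowest located minimum, as the product side's energy less the reactant side's; throughout this class one molecule becomes another; 298.15 K, every species an ideal gas at 1 atm. For this step the calculation gives a reaction energy of -3.3 kcal/mol in electronic energy and of -1.9 kcal/mol in free energy: its correction is +1.4 kcal/mol. The entropy term alone comes to +1.2 kcal/mol: as many molecules leave as entered, and what changes is mostly vibration; zero-point energy and thermal enthalpy make up the other +0.2 kcal/mol of the correction. Taking every class together, over 14,077 computed steps in which one molecule becomes another, none larger than 26 non-hydrogen atoms, 0.0 kcal/mol is the median correction, and from -1.7 kcal/mol to +2.8 kcal/mol lie four in five; where no class is known, nothing is added to the electronic reaction energy; keep a margin of 2.8 kcal/mol. Counting this class alone, 97 steps give a median correction of +1.8 kcal/mol, four in five between +1.0 kcal/mol and +2.4 kcal/mol; the step told here stands inside that range. Knowing the class sharpens the estimate: add 1.8 kcal/mol to the electronic reaction energy of a further step to reach the one in free energy, margin 0.8 kcal/mol, as far as that range reaches from the median; such a margin covers the correction alone and says nothing of how accurate either reaction energy is. Here the rule by the count of molecules leaves -3.3 kcal/mol as it stands, and the calculation gives -1.9 kcal/mol: a gap of 1.4 kcal/mol, inside that rule's margin of 2.8 kcal/mol. By the class's median, -3.3 kcal/mol plus 1.8 kcal/mol, the estimate for this step is -1.5 kcal/mol: a gap of 0.4 kcal/mol to the computed -1.9 kcal/mol, inside the class's margin of 0.8 kcal/mol; the nearer estimate is the class's.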